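`CCc1cccc([C:8]#[N+:2][S-:9])c1.C[CH:4]=[CH2:1]`

A benzene ring with an ethyl group on it sits on C8, and a methyl group and one hydrogen sit on C4 in `CCc1cccc([C:8]#[N+:2][S-:9])c1.C[CH:4]=[CH2:1]>>CCc1cccc([C:8]2=[N:2][S:9][C@H:4](C)[CH2:1]2)c1`. As drawn, from left to right, this step is a 1,3-dipolar cycloaddition of a nitrile sulfide to an alkene. In `CCc1cccc([C:8]#[N+:2][S-:9])c1` the ethyl group stands meta to C8 on the ring, and the chain runs C8, N2, S9, with a formal plus charge on N2 and a formal minus charge on S9. C8 is drawn triple-bonded to N2 and carries no hydrogen. The partner `[CH2:1]=[CH:4]C` is propene: C1 is its methylene end, with two hydrogens, and C4 is the carbon that bears the methyl group. Two bonds form: C8-C1 joins the carbon bearing the benzene ring to the methylene end, and S9-C4 joins the sulfur to the methyl-bearing carbon. C1-C4 drops to a single bond, and C8-N2 is drawn double on the right. The product `CCc1cccc([C:8]2=[N:2][S:9][C@H:4](C)[CH2:1]2)c1` holds a five-membered ring of C8, N2, S9, C4 and C1, with no formal charges. C4 is a stereocentre there, drawn as one configuration, and C1 is a ring methylene between C8 and C4. All barriers rest on electronic energies from B3LYP-D3(BJ)/def2-SVP; each barrier stands above the separated molecules; a solvent model enters by single points alone, on the geometries optimised in the gas phase. For this step the calculation gives a barrier of 5.1 kcal/mol in the gas phase and of 6.3 kcal/mol in a conductor-like polarizable continuum model of toluene: a change of +1.2 kcal/mol. Looking at all 570 counted steps of this class, the barrier shifts by a median of +1.4 kcal/mol, in eight of ten steps by +0.9 kcal/mol to +2.3 kcal/mol; this step, itself counted, lies within that span. If a further step of this class is in question, the barrier in the conductor-like model of toluene is estimated as the one in the gas phase plus 1.4 kcal/mol, plus or minus 0.9 kcal/mol, the span's greatest distance from the median; such a margin leaves the continuum model's own error aside; more than half of the median shift is margin here (0.9 kcal/mol of 1.4 kcal/mol): the direction carries to a further step, the size much less so. On the present step 5.1 kcal/mol plus 1.4 kcal/mol comes out at 6.5 kcal/mol; computed in the conductor-like model of toluene, the barrier is 6.3 kcal/mol, so that 0.2 kcal/mol lies between the two, inside the margin; the barrier in the gas phase, left as it is, lies 1.2 kcal/mol from the value computed in the conductor-like model of toluene.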